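How high is the barrier when this diazo compound adds across this alkene, and how far does the figure differ from one setting of the calculation to the next?

Let us start with what the drawing itself tells us, and take the whole reaction as written: `C[CH:3]=[N+:8]=[N-:1].NC(=O)[CH:4]=[CH2:9]>>C[C@H:3]1[N:8]=[N:1][CH2:9][C@@H:4]1C(N)=O`.

On the left stand two molecules. One is `C[CH:3]=[N+:8]=[N-:1]`: C3 carries a methyl group and one hydrogen, and it is doubly bonded to N8. N8 bears the formal positive charge and is doubly bonded in turn to the end atom N1, which bears the formal negative charge. The other is `[CH2:9]=[CH:4]C(N)=O`: C4 carries a primary amide group and one hydrogen, and its double bond runs to C9, a methylene end with two hydrogens. So the substituents sit on C3 and C4, while N1 and C9 carry none.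

Now follow the labels across the arrow. The product `C[C@H:3]1[N:8]=[N:1][CH2:9][C@@H:4]1C(N)=O` holds a ring of five atoms, running C3, N8, N1, C9, C4 and back to C3. Closing that ring takes two new bonds. C3-C4 forms between the methyl-bearing carbon and the amide-bearing carbon, and N1-C9 forms between the end nitrogen and the methylene end. C3-N8 drops to a single bond, and C4-C9 drops to a single bond. The two nitrogens are drawn with a double bond between them on both sides of the arrow, and neither bears a formal charge in the product. Every atom on the left reappears on the right, and no hydrogen moves. The methyl and amide groups end up on neighbouring ring carbons, and C3 and C4 are both stereocentres in the product as drawn. Both new bonds belong to the same step, and at its transition state, where the amide carbonyl group is s-trans to the reacting double bond beside it, the reacting atoms form a ring of five atoms.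

Each number in a solvent rests on single points at the gas-phase geometries, in electronic energy at B3LYP-D3(BJ)/def2-SVP, and is set against the gas phase; the barrier is counted from the complex of the two partners; up to 0.5 kcal/mol counts as about the same.

The calculation gives this step a barrier of 12.3 kcal/mol in the gas phase.

For acetonitrile, the conductor-like model lowers the barrier by 0.1 kcal/mol; SMD leaves it unchanged to the tenth of a kcal/mol: both count as about the same as in the gas phase.

For toluene, the conductor-like model lowers the barrier by 0.1 kcal/mol; SMD raises it by 0.1 kcal/mol: both count as about the same as in the gas phase.

In the conductor-like model the barrier comes out about the same in acetonitrile and in toluene: 0.0 kcal/mol apart.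

By charge is meant the IAO charge.

The labelled atoms are C3, N8 and N1 of the diazo unit and C4 and C9 of the alkene; at them C3-C4 and N1-C9 form, and C3-N8 and C4-C9 each drop to a single bond.

The labelled atoms bear 0.23 e less charge, whatever its sign, at the transition state than at the reactant end of the path.

Take 100 steps computed alike whose labelled atoms bear over 0.10 e less charge, signs aside, at the transition state: acetonitrile in the conductor-like model lowers the barrier in 31 of them, leaves it about the same in 35 and raises it in 34; this step is among the 35 with about the same barrier; in SMD acetonitrile leaves this step's barrier about the same.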